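`C[C:2]#[N+:7][N-:3]c1ccccc1.COC[C:8]#[CH:9]`

Notes to self, straight from the drawing: C2 carries a methyl group, N3 carries a phenyl group, C8 carries a methoxymethyl group, and C9 is the terminal carbon of the alkyne, with one hydrogen on it. The whole reaction as drawn: `C[C:2]#[N+:7][N-:3]c1ccccc1.COC[C:8]#[CH:9]>>COC[c:8]1[c:2](C)[n:7][n:3](-c2ccccc2)[cH:9]1`. As drawn, from left to right, this step is a 1,3-dipolar cycloaddition of a nitrile imine to an alkyne. The nitrile imine `C[C:2]#[N+:7][N-:3]c1ccccc1` is an open chain in which C2 is triple-bonded to N7 and N7 is joined to N3, with a formal plus charge on N7 and a formal minus charge on N3. The alkyne `[CH:9]#[C:8]COC` has C8 triple-bonded to C9; the methoxymethyl group reaches C8 through its methylene carbon, and its oxygen bears a methyl group. The product `COC[c:8]1[cH:9][n:3](-c2ccccc2)[n:7][c:2]1C` is one molecule built around a five-membered ring of three carbons and two nitrogens, and it has no formal charges. Two bonds form. C2-C8 is a new bond between the carbon of the nitrile imine and the substituted alkyne carbon. N3-C9 is a new bond between the phenyl-bearing nitrogen and the terminal alkyne carbon, and it closes the ring. Both triple bonds are gone on the product side, where C2-N7 and C8-C9 stand as ring bonds. In the product, the methyl group and the methoxymethyl group lie on neighbouring ring carbons, C2 and C8, and C9 lies between C8 and N3. By reaction energy is meant the difference between the separate, relaxed molecules of the two sides; the comparison is of electronic energies in the gas phase; the two levels differ in how the energy is computed, not in the structures: the geometries are those of B3LYP-D3(BJ)/def2-SVP. This step's reaction energy is -101.1 kcal/mol at B3LYP/def2-SVP and -108.9 kcal/mol at B3LYP-D3(BJ)/def2-SVP; the shift is -7.8 kcal/mol. Among the 384 steps counted for this class, shifts run from -9.7 kcal/mol to -5.3 kcal/mol in eight cases of ten, with a median of -7.7 kcal/mol; among those counted, this step lies inside that span. For a further step in this class, take 7.7 kcal/mol off its reaction energy at B3LYP/def2-SVP to estimate the one at B3LYP-D3(BJ)/def2-SVP, allowing 2.4 kcal/mol, that span's farthest reach from its median; the margin tells how well the one level can stand in for the other in this class, not how accurate either is. Worked on this step, -101.1 kcal/mol less 7.7 kcal/mol makes -108.8 kcal/mol, against -108.9 kcal/mol at B3LYP-D3(BJ)/def2-SVP, 0.1 kcal/mol away, inside the margin.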